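`COC(=O)[N:7]=[N+:2]=[N-:8].C/[CH:9]=[CH:3]/[N+](=O)[O-]`

Two bonds have to be made in this reaction, N7-C9 and N8-C3, and in `COC(=O)[N:7]=[N+:2]=[N-:8].C/[CH:9]=[CH:3]/[N+](=O)[O-]>>COC(=O)[N:7]1[N:2]=[N:8][C@H:3]([N+](=O)[O-])[C@H:9]1C` no bond is drawn as breaking outright. As drawn, from left to right, this step is a 1,3-dipolar cycloaddition of an azide to an alkene.

Start with the azide, `COC(=O)[N:7]=[N+:2]=[N-:8]`. Its chain of three nitrogens runs N7, N2, N8. N7 is the end that carries the ester group, N2 in the middle bears the formal positive charge, and N8 is the bare terminal atom with the formal negative charge. The alkene, `C/[CH:9]=[CH:3]/[N+](=O)[O-]`, has C9 and C3 as its two doubly bonded carbons, each with one hydrogen. C9 carries the methyl group and C3 carries the nitro group. So the nitrogen with the ester group joins the carbon with the methyl group, and the terminal nitrogen joins the carbon with the nitro group.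

The drawn product, `COC(=O)[N:7]1[N:2]=[N:8][C@H:3]([N+](=O)[O-])[C@H:9]1C`, holds a ring of five atoms. Its members are N7, N2, N8, C3 and C9. C9-C3 drops to a single bond, and so does N7-N2. The ester group stays on N7, and C3 and C9 keep their substituents and are both drawn as stereocentres. Three things stay open: where the transition state lies on the path, how high it stands, and how far the two forming bonds have come there.

Now to the calculation. Here the level is B3LYP-D3(BJ)/def2-SVP in the gas phase, energies are told in electronic energy and a barrier is measured from the complex of the two partners, save where something else is named. For the bonds, the charges are IAO charges and the bond orders are of Wiberg's kind, in the IAO basis. The atoms to watch are the pairs N7 and C9, N8 and C3. 1% into the stretch of the path in which the bonds change, the electronic energy at B3LYP-D3(BJ)/def2-SVP in the gas phase stands at 11.5 kcal/mol above the complex of the two partners; N7-C9 is 2.44 Å long (bond order 0.07), N8-C3 is 2.77 Å long (0.03).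

Where does the transition state lie? 44% of the stretch of the path in which the bonds change lies before the transition state.

How high does it stand? The climb to it comes out as a 20.6 kcal/mol barrier in electronic energy above the complex of the two partners at B3LYP-D3(BJ)/def2-SVP in the gas phase. Beside it stands a 24.2 kcal/mol barrier in electronic energy above the complex of the two partners at ωB97M-V/def2-TZVP//B3LYP-D3(BJ)/def2-SVP in the gas phase.

How far have the two forming bonds come at that saddle point? At the transition state the two forming bonds stand, on average, at 34% of their change in bond order; under 40% counts as early and over 60% as late, so it is early; the per cent of the stretch measures something else, the place on the way.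

The path has a single stage. Back to N7-C9 and N8-C3, the two new bonds of the ring. 97% into the stretch of the path in which the bonds change, the electronic energy at B3LYP-D3(BJ)/def2-SVP in the gas phase stands at 10.0 kcal/mol below the complex of the two partners; N7-C9 is 1.56 Å long (bond order 0.89), N8-C3 is 1.61 Å long (0.91). At 97% of that stretch the path is not yet at its end: the energy there lies 7.7 kcal/mol above the minimum at the product end of the path. The calculation gives a reaction energy of -17.7 kcal/mol in electronic energy between the minima at the two ends of the path at B3LYP-D3(BJ)/def2-SVP in the gas phase.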